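How high is the barrier of the step `CC[C:2]1=[CH:8][CH2:3][S:9][CH:7]=[CH:6]1>>CC/[C:2]([CH:8]=[CH2:3])=[CH:6]/[CH:7]=[S:9]`, and which number does the word barrier stand for? The reactant is a six-membered ring holding one sulfur atom. The ethyl group sits on C2, which is joined to C8 by a double bond and to C6 by a single bond. C3 is a methylene group between C8 and S9, and C7, on the other side of the sulfur, is a ring carbon with a double bond to C6. C3, S9 and C7 carry no substituent. The one bond drawn to break is S9-C3. In the same step S9-C7, C3-C8 and C2-C6 each rise to a double bond, while C8-C2 and C6-C7 each drop to a single bond. No bond is drawn to form.

The step drawn here, read from left to right, is a six-electron ring opening of a 2H-thiopyran, in which the bond from sulfur to the saturated ring carbon breaks, to an open-chain thiocarbonyl compound with a cis middle double bond.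

The forecaster reasoned that the new carbon-sulfur pi bond would be weak and that the lost carbon-sulfur single bond would be fairly strong. It expected the conjugation of the open chain and the ethyl group to pay back part of that cost, so it concluded that the open form should lie above the ring. The forecaster argued that the barrier should exceed the reaction energy by the cost of partly breaking the carbon-sulfur bond before the new pi bonds pay back.

The answer starts from a convention: unless the sentence names something else, read every energy as electronic energy at ωB97M-V/def2-TZVP on geometries from B3LYP-D3(BJ)/def2-SVP in the gas phase and every barrier as measured from the reactant at its lowest located minimum. The calculation arrives at a barrier that comes to 31.4 kcal/mol above the reactant at its lowest located minimum, in electronic energy at ωB97M-V/def2-TZVP//B3LYP-D3(BJ)/def2-SVP in the gas phase. The blind forecast of 32.0 kcal/mol for the barrier in electronic energy above the reactant at its lowest located minimum at ωB97M-V/def2-TZVP//B3LYP-D3(BJ)/def2-SVP in the gas phase proved 0.6 kcal/mol too high, which counts as a hit.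

The next question is the starting point of the count. The path itself offers a second one, with a barrier that comes to 31.1 kcal/mol above the minimum at the reactant end of the path, in electronic energy at ωB97M-V/def2-TZVP//B3LYP-D3(BJ)/def2-SVP in the gas phase.

Then comes the level of theory, with the geometries kept. The barrier in electronic energy above the reactant at its lowest located minimum in the gas phase, always with the saddle point and the minima on both sides as optimised at B3LYP-D3(BJ)/def2-SVP, comes to 23.7 kcal/mol at B3LYP-D3(BJ)/def2-SVP, 23.2 kcal/mol at B3LYP-D3(BJ)/6-31G(d), 29.1 kcal/mol at M06-2X/6-311+G(d,p), 29.0 kcal/mol at PBE0-D3(BJ)/def2-TZVP and 31.4 kcal/mol at ωB97M-V/def2-TZVP. Each of three other levels can now be set against the one that supplied the geometries. In the first comparison, from B3LYP-D3(BJ)/def2-SVP to B3LYP-D3(BJ)/6-31G(d)//B3LYP-D3(BJ)/def2-SVP the barrier, counted from the reactant at its lowest located minimum, moves by 0.5 kcal/mol: the two values count as about the same; both barriers are in electronic energy in the gas phase. Next, from B3LYP-D3(BJ)/def2-SVP to M06-2X/6-311+G(d,p)//B3LYP-D3(BJ)/def2-SVP the barrier, counted from the reactant at its lowest located minimum, rises by 5.4 kcal/mol; both barriers are in electronic energy in the gas phase. The third comparison reads alike in form: from B3LYP-D3(BJ)/def2-SVP to PBE0-D3(BJ)/def2-TZVP//B3LYP-D3(BJ)/def2-SVP the barrier, counted from the reactant at its lowest located minimum, rises by 5.3 kcal/mol; both barriers are in electronic energy in the gas phase.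

Continuum solvent models enter last. At B3LYP-D3(BJ)/def2-SVP, in electronic energy, a conductor-like polarizable continuum model of acetonitrile in place of the gas phase moves the barrier, counted from the reactant at its lowest located minimum, by 0.4 kcal/mol: the two values count as about the same, and at B3LYP-D3(BJ)/def2-SVP, in electronic energy, the SMD (solvation model based on density) continuum model of acetonitrile in place of the gas phase moves the barrier, counted from the reactant at its lowest located minimum, by 0.2 kcal/mol: the two values count as about the same. For the other solvent, at B3LYP-D3(BJ)/def2-SVP, in electronic energy, a conductor-like polarizable continuum model of toluene in place of the gas phase moves the barrier, counted from the reactant at its lowest located minimum, by 0.1 kcal/mol: the two values count as about the same, and at B3LYP-D3(BJ)/def2-SVP, in electronic energy, the SMD (solvation model based on density) continuum model of toluene in place of the gas phase moves the barrier, counted from the reactant at its lowest located minimum, by 0.1 kcal/mol: the two values count as about the same.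

Where does the step lead? The step has an 18.9 kcal/mol reaction energy between the reactant and the product, each at its lowest located minimum, in electronic energy at ωB97M-V/def2-TZVP//B3LYP-D3(BJ)/def2-SVP in the gas phase. The blind forecast of 12.0 kcal/mol for the reaction energy in electronic energy between the reactant and the product, each at its lowest located minimum at ωB97M-V/def2-TZVP//B3LYP-D3(BJ)/def2-SVP in the gas phase proved 6.9 kcal/mol too low. The path itself has a 26.0 kcal/mol reaction energy between the minima at the two ends of the path, in electronic energy at ωB97M-V/def2-TZVP//B3LYP-D3(BJ)/def2-SVP in the gas phase. It also has a 20.4 kcal/mol reaction energy between the minima at the two ends of the path, in electronic energy at B3LYP-D3(BJ)/def2-SVP in the gas phase.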